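`[CH3:7][OH:8].CC(C)(c1ccco1)[CH:4]=[O:6]>>[CH2:7]=[O:8].CC(C)(c1ccco1)[CH2:4][OH:6]`

`[CH3:7][OH:8].CC(C)(c1ccccn1)[CH:4]=[O:6]>>[CH2:7]=[O:8].CC(C)(c1ccccn1)[CH2:4][OH:6]`

The two reactions shown share their class: either one, taken from left to right as drawn, is an uncatalysed transfer of two hydrogens from an alcohol to a carbonyl group.

Both reactions have methanol on the left-hand side and formaldehyde on the right-hand side, and the atom labels mark the same positions in each. Beside methanol on the left-hand side stands an aldehyde, whose carbonyl carbon C4 is bonded to a carbon carrying two methyl groups and a ring. Beside formaldehyde on the right-hand side stands the primary alcohol with that carbon skeleton. The right-hand side has two bonds that the left-hand side lacks, H7-C4 and H8-O6. Gone are H7-C7 and O8-H8, both of methanol. C7-O8 rises to a double bond, and C4-O6 drops to a single bond. The one group that is changed is the ring. The 2-furyl member carries a five-membered ring with one oxygen, joined through the carbon next to that oxygen. The 2-pyridyl member carries a six-membered ring with one nitrogen, joined through the carbon next to that nitrogen. On each side of both reactions, the ring stands on the carbon bonded to C4. It is further off: it sits on no atom whose bonds change and next to none, with one carbon between it and C4.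

A reaction energy is, for both members, the difference between the separate, relaxed molecules of the two sides, left-hand side subtracted from right-hand side; what is compared throughout is the electronic reaction energy in the gas phase; a difference of 1.0 kcal/mol or less is too close to call; above that, the lower reaction energy is the more negative or less positive one; the same structures, those optimised at B3LYP-D3(BJ)/def2-SVP, are used at both levels.

At B3LYP/def2-SVP, 3.8 kcal/mol is computed as the reaction energy of the 2-furyl member, 1.7 kcal/mol as that of the 2-pyridyl member; the 2-pyridyl member's reaction energy is the lower of the two, by 2.1 kcal/mol.

The 2-furyl member's reaction energy at B3LYP-D3(BJ)/def2-SVP amounts to 2.7 kcal/mol, the 2-pyridyl member's to 0.4 kcal/mol; the 2-pyridyl member's reaction energy is the lower of the two, by 2.3 kcal/mol.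

On paper, the 2-pyridyl member's reaction forwards and the 2-furyl member's backwards add up to an exchange, whose energy is the 2-pyridyl member's reaction energy less the 2-furyl member's.

On going from B3LYP/def2-SVP to B3LYP-D3(BJ)/def2-SVP the reaction energy of the 2-furyl member shifts by -1.1 kcal/mol, the one of the 2-pyridyl member by -1.3 kcal/mol: the difference goes from -2.1 kcal/mol to -2.3 kcal/mol, a change of 0.2 kcal/mol.

From 225 reactions of this class 249 pairs were formed and counted: one reaction energy shifts by 0.6 kcal/mol and a pair's difference by 0.2 kcal/mol (median sizes); in eight pairs out of ten the difference changes by 0.4 kcal/mol at most; for the 162 pairs that can be ranked at B3LYP/def2-SVP, the ranking at B3LYP-D3(BJ)/def2-SVP is the same in 152, reversed in none and too close to call in 10; this pair was itself counted.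

For a pair of the class that was not counted, take the difference at B3LYP-D3(BJ)/def2-SVP to be its value at B3LYP/def2-SVP: within 0.4 kcal/mol of that value eight times out of ten; in 152 of the 162 ranked pairs the lower member stays the same; for a single reaction energy the median shift is 0.6 kcal/mol, two times the difference's 0.2 kcal/mol or more; the 0.4 kcal/mol reflects how the differences scatter, not how accurate either level is.

Carried over unchanged, this pair's difference would be off by 0.2 kcal/mol, within the 0.4 kcal/mol allowed; the ranking is the same both times: the 2-pyridyl member lies lower at B3LYP/def2-SVP and at B3LYP-D3(BJ)/def2-SVP.

How often such an estimate holds was counted on some computed cases of the class; for further cases it may hold less often.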